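`C[C:3](=[O:5])[C:8](C1CCCC1)=[C:2]=[O:9].C[CH:6]=[O:7]`

Look at this reaction and name the bonds to be made and broken, O5-C6 and C2-O7 among them: `C[C:3](=[O:5])[C:8](C1CCCC1)=[C:2]=[O:9].C[CH:6]=[O:7]>>C[C:3]1=[C:8](C2CCCC2)[C:2](=[O:9])[O:7][C@@H:6](C)[O:5]1`. As drawn, from left to right, this step is a [4+2] cycloaddition of an alpha-oxoketene with a carbonyl compound to a 1,3-dioxin-4-one.

What are you starting from? In the alpha-oxoketene, C8 is double-bonded to C2, and C2 is double-bonded to O9. C8 also carries a cyclopentyl ring and an acetyl group. The carbonyl carbon of that acetyl group is C3, which bears a methyl group and is double-bonded to O5. The partner is acetaldehyde, where C6 bears a hydrogen and a methyl group and is double-bonded to O7.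

Which atoms meet? O5 of the acetyl group bonds to C6 of the aldehyde, and O7 of the aldehyde bonds to C2 of the ketene unit. Those are the two bonds that form. What becomes of the double bonds? C3-C8, a single bond in the alpha-oxoketene, rises to a double bond. O5-C3 drops to a single bond, C8-C2 drops to a single bond, and C6-O7 drops to a single bond. Does anything break? As drawn, nothing does: every pair of atoms joined in the reactants is still joined.

What is new in `C[C:3]1=[C:8](C2CCCC2)[C:2](=[O:9])[O:7][C@@H:6](C)[O:5]1`? You now have a ring of six atoms. In it, C6 bears O5, O7, a hydrogen and a methyl group, and it is drawn with one configuration. C2 is a carbonyl carbon bonded to O7, and the new carbon-carbon double bond joins C3, with its methyl group, to C8, with its cyclopentyl ring.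

Barriers from the separated molecules, in electronic energy, in the gas phase, on geometries optimised at B3LYP-D3(BJ)/def2-SVP. 2.9 kcal/mol at B3LYP-D3(BJ)/def2-SVP, 7.0 kcal/mol at ωB97M-V/def2-TZVP: this step's barrier moves by +4.1 kcal/mol between the two. The class's own record, 43 steps computed alike: a median move of +4.6 kcal/mol, eight of ten from +3.7 kcal/mol to +5.6 kcal/mol: this step lies inside that span. In eight of ten or more of these steps the class's median, added to the barrier at B3LYP-D3(BJ)/def2-SVP, gave the barrier at ωB97M-V/def2-TZVP to within 1.0 kcal/mol: on a next step of the class computed alike allow for that much. This step's own sum, 7.5 kcal/mol, misses its barrier at ωB97M-V/def2-TZVP by 0.5 kcal/mol: within the allowance.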